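`O=[C:7]=[CH:2]Cl.COC(=O)[CH:5]=[O:1]`

Chlorine and one hydrogen sit on C2, the terminal carbon of the ketene `O=[C:7]=[CH:2]Cl`, and C7 next to it bears the ketene oxygen. This ketene is common to all four members. Its partner is an aldehyde, in which the carbonyl carbon C5 carries one hydrogen, the oxygen O1 and the group that varies. The four aldehydes are `COC(=O)[CH:5]=[O:1]` with a methoxycarbonyl group, `C[CH:5]=[O:1]` with a methyl group, `[O:1]=[CH:5]C(F)(F)F` with a trifluoromethyl group and `CC(C)(C)[CH:5]=[O:1]` with a tert-butyl group. Each of these groups is joined through a carbon atom directly to C5, a reacting atom. That attached carbon bears two oxygens in the methoxycarbonyl member, three fluorines in the trifluoromethyl member, three hydrogens in the methyl member and three methyl groups in the tert-butyl member. As drawn, the members therefore fall into two pairs: the methoxycarbonyl and trifluoromethyl members have oxygen or fluorine on the attached carbon, and the methyl and tert-butyl members have carbon and hydrogen alone.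

The methoxycarbonyl member, `O=[C:7]=[CH:2]Cl.COC(=O)[CH:5]=[O:1]>>COC(=O)[C@@H:5]1[C@@H:2](Cl)[C:7](=O)[O:1]1`, shows the bonds that change in all four. Two bonds form: C2-C5 forms and C7-O1 forms. C2-C7 drops to a single bond, and C5-O1 drops to a single bond. The product `COC(=O)[C@H]1OC(=O)[C@@H]1Cl` holds a ring of four atoms, with the chlorine and the varied group on neighbouring ring carbons.

From the structures alone, one would expect the barrier to turn on two things: how electrophilic the group makes C5, and how strongly the group shields it. The forecaster reasoned that a group making C5 poorer in electrons would lower the barrier. It reasoned that a group shielding C5 would raise the barrier. The forecaster expected that the trifluoromethyl group would withdraw electrons most strongly and would give the lowest barrier. It judged that the methoxycarbonyl group would help by withdrawing electrons and by delocalising charge into the ester carbonyl. It judged that this help would be less than that of the fluorines and that the ester would come second. The forecaster expected that the methyl group would be weakly donating and small and would give a higher barrier. The forecaster expected that the tert-butyl group would donate in the same way and that it would also shield C5 and stand highest.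

For the energies, barriers are counted from the separated molecules; unless something else is named they are given in electronic energy, in the gas phase, at ωB97M-V/def2-TZVP//B3LYP-D3(BJ)/def2-SVP. Now the order of the four members. The blind forecast that the barriers would rise in the order the trifluoromethyl member, the methoxycarbonyl member, the methyl member and the tert-butyl member stays open: the calculation does not settle it: in rising order of the barrier in electronic energy above the separated molecules at ωB97M-V/def2-TZVP//B3LYP-D3(BJ)/def2-SVP in the gas phase: the tert-butyl member, 15.9 kcal/mol, and the trifluoromethyl member, 16.1 kcal/mol, and the methoxycarbonyl member, 16.7 kcal/mol, and the methyl member, 16.8 kcal/mol, about the same. The four barriers span a range of 0.9 kcal/mol between the lowest and the highest value of the barrier in electronic energy above the separated molecules at ωB97M-V/def2-TZVP//B3LYP-D3(BJ)/def2-SVP in the gas phase in the series.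

Which other quantity changes from member to member? The reaction energy is the first to ask about. In rising order of the reaction energy in electronic energy between the separate, relaxed molecules of the two sides at ωB97M-V/def2-TZVP//B3LYP-D3(BJ)/def2-SVP in the gas phase: the trifluoromethyl member, -42.3 kcal/mol; the methoxycarbonyl member, -40.4 kcal/mol; the tert-butyl member, -38.7 kcal/mol, and the methyl member, -38.1 kcal/mol, about the same.

The geometry of the saddle point comes next, one new bond at a time. Across the gap between the two carbons, in rising order of the length of C2-C5 at the transition state: the trifluoromethyl member, 2.16 Å; the methoxycarbonyl member, 2.34 Å; the tert-butyl member, 2.42 Å, and the methyl member, 2.44 Å, about the same. At the oxygen end of the ring, in rising order of the length of C7-O1 at the transition state: the methyl member, 1.67 Å, and the tert-butyl member, 1.69 Å, about the same; the methoxycarbonyl member, 1.84 Å; the trifluoromethyl member, 2.00 Å.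

For the bond changes, the bond orders are of Wiberg's kind, in the IAO basis, at B3LYP-D3(BJ)/def2-SVP. The transition state is early in all four members. In the pair with carbon and hydrogen alone on the attached carbon, the two forming bonds have made 38% of their change in bond order on average at the transition state of the methyl member, and the two forming bonds have made 37% of their change in bond order on average at the transition state of the tert-butyl member. In the pair with oxygen or fluorine there, the two forming bonds have made 31% of their change in bond order on average at the transition state of the trifluoromethyl member, and the two forming bonds have made 32% of their change in bond order on average at the transition state of the methoxycarbonyl member.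

The remaining quantity is how evenly the two new bonds develop. In rising order of the synchronicity at the transition state: the methyl member, 0.71, and the tert-butyl member, 0.72, about the same; the methoxycarbonyl member, 0.86, and the trifluoromethyl member, 0.87, about the same.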